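Look at this reaction: `C[N+:1](C)([O-:8])[CH2:5]/[CH:9]=[CH:3]/c1cccc(Cl)c1>>C[N:1](C)[O:8][C@H:3](c1cccc(Cl)c1)[CH:9]=[CH2:5]`. On the left, N1 carries a positive formal charge and four groups: two methyl groups, O8 with its negative formal charge, and the methylene carbon C5. C5 is joined to C9, C9 is double-bonded to C3, and C3 bears a phenyl ring with a chlorine at a meta position. What must change to reach the right side? The C3-O8 bond forms and the C5-N1 bond breaks. C9-C5 rises to a double bond, and C3-C9 drops to a single bond. N1 keeps both methyl groups and its bond to O8, and the formal charges are gone. The step drawn here, read from left to right, is a [2,3]-Meisenheimer rearrangement of an allylic amine oxide.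

The saddle point of this step and the minima on both sides were optimised at B3LYP-D3(BJ)/def2-SVP, and every other level you meet here is a single point on those structures. So you have two open questions. How high is the barrier at the level of the optimisation? And what do the other levels give for this one saddle point?

You need one convention for the energies: unless something else is named, an energy here is an electronic energy at B3LYP-D3(BJ)/def2-SVP in the gas phase, and a barrier is counted from the reactant at its lowest located minimum. What does the geometry's own level give? The calculation has a 9.3 kcal/mol barrier in electronic energy above the reactant at its lowest located minimum at B3LYP-D3(BJ)/def2-SVP in the gas phase. Keep that functional and change the basis set, and you get an 11.6 kcal/mol barrier in electronic energy above the reactant at its lowest located minimum at B3LYP-D3(BJ)/def2-TZVP//B3LYP-D3(BJ)/def2-SVP in the gas phase. Return to the basis set of the optimisation with another functional, and you meet a 12.5 kcal/mol barrier in electronic energy above the reactant at its lowest located minimum at PBE0-D3(BJ)/def2-SVP//B3LYP-D3(BJ)/def2-SVP in the gas phase. A third functional on that basis set brings a 16.1 kcal/mol barrier in electronic energy above the reactant at its lowest located minimum at ωB97X-D/def2-SVP//B3LYP-D3(BJ)/def2-SVP in the gas phase. Two levels remain, each with a basis set of its own. One of them gives a 21.6 kcal/mol barrier in electronic energy above the reactant at its lowest located minimum at M06-2X/6-311+G(d,p)//B3LYP-D3(BJ)/def2-SVP in the gas phase. The other gives a 20.3 kcal/mol barrier in electronic energy above the reactant at its lowest located minimum at ωB97M-V/def2-TZVP//B3LYP-D3(BJ)/def2-SVP in the gas phase.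

Now the reaction energies, with the levels in the same order. The geometry's own level has a -12.5 kcal/mol reaction energy in electronic energy between the separate, relaxed molecules of the two sides at B3LYP-D3(BJ)/def2-SVP in the gas phase. Its partner with the other basis set has a -8.5 kcal/mol reaction energy in electronic energy between the separate, relaxed molecules of the two sides at B3LYP-D3(BJ)/def2-TZVP//B3LYP-D3(BJ)/def2-SVP in the gas phase. Next in line stands a -12.2 kcal/mol reaction energy in electronic energy between the separate, relaxed molecules of the two sides at PBE0-D3(BJ)/def2-SVP//B3LYP-D3(BJ)/def2-SVP in the gas phase. After it you read a -14.3 kcal/mol reaction energy in electronic energy between the separate, relaxed molecules of the two sides at ωB97X-D/def2-SVP//B3LYP-D3(BJ)/def2-SVP in the gas phase. The last two entries are a -10.2 kcal/mol reaction energy in electronic energy between the separate, relaxed molecules of the two sides at M06-2X/6-311+G(d,p)//B3LYP-D3(BJ)/def2-SVP in the gas phase and a -11.3 kcal/mol reaction energy in electronic energy between the separate, relaxed molecules of the two sides at ωB97M-V/def2-TZVP//B3LYP-D3(BJ)/def2-SVP in the gas phase.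

How far does each barrier lie from the value at the geometry's own level? Take the basis set of the same functional to begin with: in electronic energy in the gas phase, the change from B3LYP-D3(BJ)/def2-SVP to B3LYP-D3(BJ)/def2-TZVP//B3LYP-D3(BJ)/def2-SVP raises the barrier, counted from the reactant at its lowest located minimum, by 2.3 kcal/mol. For the second functional, in electronic energy in the gas phase, the change from B3LYP-D3(BJ)/def2-SVP to PBE0-D3(BJ)/def2-SVP//B3LYP-D3(BJ)/def2-SVP raises the barrier, counted from the reactant at its lowest located minimum, by 3.2 kcal/mol. For the third, in electronic energy in the gas phase, the change from B3LYP-D3(BJ)/def2-SVP to ωB97X-D/def2-SVP//B3LYP-D3(BJ)/def2-SVP raises the barrier, counted from the reactant at its lowest located minimum, by 6.8 kcal/mol. Then come the two levels with their own basis sets. On the one hand, in electronic energy in the gas phase, the change from B3LYP-D3(BJ)/def2-SVP to M06-2X/6-311+G(d,p)//B3LYP-D3(BJ)/def2-SVP raises the barrier, counted from the reactant at its lowest located minimum, by 12.3 kcal/mol. On the other, in electronic energy in the gas phase, the change from B3LYP-D3(BJ)/def2-SVP to ωB97M-V/def2-TZVP//B3LYP-D3(BJ)/def2-SVP raises the barrier, counted from the reactant at its lowest located minimum, by 11.0 kcal/mol.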